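Read from `Br[C:7]#[CH:8].C[B:5](Cl)[Cl:1]>>C[B:5](Cl)/[C:7](Br)=[CH:8]\[Cl:1]`, the bonds to make are C7-B5 and C8-Cl1, and the bond to break is B5-Cl1. As drawn, from left to right, this step is a haloboration of an alkyne, boron and the halogen adding to one side over four centres. In the drawn reactants, B5 carries a methyl group and two chlorines, C7 carries bromine and C8 carries hydrogen. C7 and C8 are joined by a triple bond on the left of the drawing and by a double bond on the right. How high is the barrier of this one saddle point? Does the number depend on where the count starts, on the level of theory, on the medium?

The height comes first, and it needs a convention. Unless something else is named, barriers are counted from the separated molecules and given in electronic energy, in the gas phase, at ωB97M-V/def2-TZVP//B3LYP-D3(BJ)/def2-SVP. For this saddle point the calculation arrives at a barrier that comes to 21.0 kcal/mol above the separated molecules, in electronic energy at ωB97M-V/def2-TZVP//B3LYP-D3(BJ)/def2-SVP in the gas phase.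

The two partners also form a complex, a minimum at the reactant end of the path, and that minimum is a starting point of its own. From there the same saddle point stands as a barrier that comes to 24.5 kcal/mol above the complex of the two partners, in electronic energy at ωB97M-V/def2-TZVP//B3LYP-D3(BJ)/def2-SVP in the gas phase. How far apart do the two zeros lie at the level of the geometries? Counted from the complex of the two partners the barrier in electronic energy at B3LYP-D3(BJ)/def2-SVP in the gas phase is 5.0 kcal/mol higher than counted from the separated molecules. The depth of the complex is no sharp number here: in a double-zeta basis close partners borrow each other's basis functions, and that lowers both the complex and the transition state by a few kcal/mol against the separated molecules.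

What happens to the height when the structures stay fixed and only the level changes? One set of structures, the saddle point and the minima on both sides as optimised at B3LYP-D3(BJ)/def2-SVP, gives a barrier in electronic energy above the separated molecules in the gas phase of 17.5 kcal/mol at B3LYP-D3(BJ)/def2-SVP, 20.9 kcal/mol at ωB97X-D/def2-SVP, 23.6 kcal/mol at ωB97X-D/def2-TZVP and 21.0 kcal/mol at ωB97M-V/def2-TZVP. Each shift can then be read against the level of the geometries. From B3LYP-D3(BJ)/def2-SVP to ωB97X-D/def2-SVP//B3LYP-D3(BJ)/def2-SVP the barrier, counted from the separated molecules, rises by 3.4 kcal/mol; both barriers are in electronic energy in the gas phase. From B3LYP-D3(BJ)/def2-SVP to ωB97X-D/def2-TZVP//B3LYP-D3(BJ)/def2-SVP the barrier, counted from the separated molecules, rises by 6.1 kcal/mol; both barriers are in electronic energy in the gas phase.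

The medium is the remaining question. At B3LYP-D3(BJ)/def2-SVP, in electronic energy, a conductor-like polarizable continuum model of acetonitrile in place of the gas phase lowers the barrier, counted from the separated molecules, by 2.3 kcal/mol. At B3LYP-D3(BJ)/def2-SVP, in electronic energy, the SMD (solvation model based on density) continuum model of acetonitrile in place of the gas phase lowers the barrier, counted from the separated molecules, by 2.7 kcal/mol. At B3LYP-D3(BJ)/def2-SVP, in electronic energy, a conductor-like polarizable continuum model of toluene in place of the gas phase lowers the barrier, counted from the separated molecules, by 1.2 kcal/mol. At B3LYP-D3(BJ)/def2-SVP, in electronic energy, the SMD (solvation model based on density) continuum model of toluene in place of the gas phase lowers the barrier, counted from the separated molecules, by 1.4 kcal/mol.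

Where does the step lead? The path ends at `C[B:5](Cl)/[C:7](Br)=[CH:8]\[Cl:1]`, with boron on C7 and Cl1 on C8. The calculation finds a -16.8 kcal/mol reaction energy between the minima at the two ends of the path, in electronic energy at ωB97M-V/def2-TZVP//B3LYP-D3(BJ)/def2-SVP in the gas phase. The step has a -18.6 kcal/mol reaction energy between the minima at the two ends of the path, in electronic energy at B3LYP-D3(BJ)/def2-SVP in the gas phase.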